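Of the four ways in which the nitrone `C[C:1]1=[N+:7]([O-:9])CCC1` can add to the alkene `C/[CH:8]=[CH:4]\OC(F)(F)F`, which one has the smallest barrier? The nitrone is a five-membered ring in which C1, bearing a methyl group, is doubly bonded to the positively charged N7, and N7 carries the negatively charged O9. C1 and O9 are the two atoms that take up new bonds. The alkene has two different ends: C8 bears a methyl group and C4 bears the trifluoromethoxy group. These ends can meet the nitrone in two ways. One way joins the methyl-bearing carbon to carbon, as in `C[C:1]1=[N+:7]([O-:9])CCC1.C/[CH:8]=[CH:4]\OC(F)(F)F>>C[C@:1]12CCC[N:7]1[O:9][C@@H:4](OC(F)(F)F)[C@H:8]2C`: C1-C8 forms and O9-C4 forms. The other joins it to oxygen, as in `C[C:1]1=[N+:7]([O-:9])CCC1.C/[CH:8]=[CH:4]\OC(F)(F)F>>C[C@@:1]12CCC[N:7]1[O:9][C@H:8](C)[C@@H:4]2OC(F)(F)F`: C1-C4 forms and O9-C8 forms. Either way C1-N7 drops to a single bond, the double bond of the alkene drops to a single bond, and a new five-membered ring closes beside the old one. Each of these two patterns then splits by name: the bonds stay the same, and an endo path stands beside an exo path. Two questions stay open. How far have the new bonds come at each transition state, and how high does each barrier stand?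

A note on terms: the charges are IAO charges and the bond orders are of Wiberg's kind, in the IAO basis, at B3LYP-D3(BJ)/def2-SVP. The endo methyl-bearing carbon at carbon path runs to `C[C@@H:8]1[C@H:4](OC(F)(F)F)[O:9][N:7]2CCC[C@:1]12C`. C1-C8 has made 41% of its change in bond order at the transition state of the endo methyl-bearing carbon at carbon path, and O9-C4 has made 37% of its change in bond order. The exo methyl-bearing carbon at oxygen path runs to `C[C@@H:8]1[O:9][N:7]2CCC[C@@:1]2(C)[C@@H:4]1OC(F)(F)F`. C1-C4 has made 42% of its change in bond order at the transition state of the exo methyl-bearing carbon at oxygen path, and O9-C8 has made 42% of its change in bond order. The endo methyl-bearing carbon at oxygen path ends in `C[C@H:8]1[O:9][N:7]2CCC[C@@:1]2(C)[C@H:4]1OC(F)(F)F`. C1-C4 has made 42% of its change in bond order at the transition state of the endo methyl-bearing carbon at oxygen path, and O9-C8 has made 42% of its change in bond order. The remaining member, the exo methyl-bearing carbon at carbon path, gives `C[C@@H:8]1[C@H:4](OC(F)(F)F)[O:9][N:7]2CCC[C@@:1]12C`. C1-C8 has made 42% of its change in bond order at the transition state of the exo methyl-bearing carbon at carbon path, and O9-C4 has made 35% of its change in bond order.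

Energies come next, and unless something else is named, an energy here is an electronic energy at ωB97M-V/def2-TZVP on geometries from B3LYP-D3(BJ)/def2-SVP in the gas phase and a barrier is counted from the separated molecules. In rising order of the barrier in electronic energy above the separated molecules at ωB97M-V/def2-TZVP//B3LYP-D3(BJ)/def2-SVP in the gas phase: the endo methyl-bearing carbon at oxygen path, 13.8 kcal/mol; the exo methyl-bearing carbon at carbon path, 15.6 kcal/mol, and the exo methyl-bearing carbon at oxygen path, 15.6 kcal/mol, and the endo methyl-bearing carbon at carbon path, 16.0 kcal/mol, about the same. Setting two of these paths against each other, the endo methyl-bearing carbon at oxygen path is favoured over the exo methyl-bearing carbon at carbon path, of the paths computed. In numbers, the barrier in electronic energy above the separated molecules at ωB97M-V/def2-TZVP//B3LYP-D3(BJ)/def2-SVP in the gas phase of the exo methyl-bearing carbon at carbon path lies 1.8 kcal/mol above that of the endo methyl-bearing carbon at oxygen path. The four members span a range of 2.2 kcal/mol between the lowest and the highest value of the barrier in electronic energy above the separated molecules at ωB97M-V/def2-TZVP//B3LYP-D3(BJ)/def2-SVP in the gas phase in the series. How do the four products compare? In rising order of the reaction energy in electronic energy between the separate, relaxed molecules of the two sides at ωB97M-V/def2-TZVP//B3LYP-D3(BJ)/def2-SVP in the gas phase: the endo methyl-bearing carbon at carbon path, -35.8 kcal/mol, and the exo methyl-bearing carbon at carbon path, -35.4 kcal/mol, about the same; the exo methyl-bearing carbon at oxygen path, -30.3 kcal/mol, and the endo methyl-bearing carbon at oxygen path, -29.9 kcal/mol, about the same.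

In what do the four transition states differ? Position along the path is one answer: the transition state of the endo methyl-bearing carbon at oxygen path is central, and the transition state of the exo methyl-bearing carbon at oxygen path is central. For the two paths with the methyl-bearing carbon at carbon, the transition state of the exo methyl-bearing carbon at carbon path is early, and the transition state of the endo methyl-bearing carbon at carbon path is early. Do the two new bonds of the paths with that carbon at oxygen keep pace with each other? O9-C8 and C1-C4 are about equally far along at the transition state of the endo methyl-bearing carbon at oxygen path, and at the transition state of the exo methyl-bearing carbon at oxygen path, O9-C8 and C1-C4 are about equally far along. The two alkene carbons offer a further contrast, in their charges. The calculation assigns C4 with a charge of -0.05 e at the transition state of the endo methyl-bearing carbon at oxygen path and C8 with a charge of -0.06 e. Beside these stand C4 with a charge of -0.05 e at the transition state of the exo methyl-bearing carbon at oxygen path and C8 with a charge of -0.06 e. The optimised structures of the remaining two members hold C8 with a charge of -0.21 e at the transition state of the endo methyl-bearing carbon at carbon path and C4 with a charge of 0.10 e. The last pair of values is C8 with a charge of -0.20 e at the transition state of the exo methyl-bearing carbon at carbon path and C4 with a charge of 0.10 e.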